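`CC(C)[CH:1]=[C:6]=O.CC(C)[CH:7]=[O:3]`

What else changes from member to member along with the barrier when seven ketenes, differing only in the group on C1, add to one aldehyde, `CC(C)C=O`?

The isopropyl member stands for all seven in its bond changes: `CC(C)[CH:1]=[C:6]=O.CC(C)[CH:7]=[O:3]>>CC(C)[C@@H:1]1[C:6](=O)[O:3][C@H:7]1C(C)C`. Two bonds form, C1-C7 and C6-O3. C1-C6 drops to a single bond, and C7-O3 drops to a single bond. In every member the product is a lactone with a four-membered ring.

The labels carry over: C1 is the ketene carbon that bears the varied group, C6 is the ketene carbon that ends as the carbonyl carbon of the lactone, and C7 and O3 are the carbon and oxygen of the aldehyde. The aldehyde is the same throughout, with its isopropyl group on C7. The varied group stands directly on C1, an atom of the new C1-C7 bond, and one bond away from C6, the carbon of the new C6-O3 bond.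

Read by the atom that joins the group to C1, the members fall into three sets. Four join through carbon: isopropyl `CC(C)C=C=O`, methyl `CC=C=O`, ethyl `CCC=C=O` and trifluoromethyl `O=C=CC(F)(F)F`, and in the trifluoromethyl group that carbon bears three fluorine atoms. Two join through a halogen: bromo `O=C=CBr` and fluoro `O=C=CF`. The methylthio member `CSC=C=O` joins through sulfur.

Two things are open: how high is each barrier, and which other quantity goes along with it?

Throughout, energies are given in electronic energy at ωB97M-V/def2-TZVP//B3LYP-D3(BJ)/def2-SVP in the gas phase, unless something else is named, and a barrier is counted from the separated molecules. For the isopropyl and bromo members the calculation finds that the barrier in electronic energy above the separated molecules at ωB97M-V/def2-TZVP//B3LYP-D3(BJ)/def2-SVP in the gas phase for the isopropyl member, 22.2 kcal/mol, is higher than that for the bromo member, 17.7 kcal/mol. In the methyl and ethyl pair, the barrier in electronic energy above the separated molecules at ωB97M-V/def2-TZVP//B3LYP-D3(BJ)/def2-SVP in the gas phase for the methyl member, 22.5 kcal/mol, and that for the ethyl member, 22.6 kcal/mol, are about the same. The methylthio member has a 21.2 kcal/mol barrier in electronic energy above the separated molecules at ωB97M-V/def2-TZVP//B3LYP-D3(BJ)/def2-SVP in the gas phase for the methylthio member in the calculation. For the remaining pair, the barrier in electronic energy above the separated molecules at ωB97M-V/def2-TZVP//B3LYP-D3(BJ)/def2-SVP in the gas phase for the trifluoromethyl member, 21.3 kcal/mol, is higher than that for the fluoro member, 11.3 kcal/mol. Across all seven the calculation spans a range of 11.3 kcal/mol between the lowest and the highest value of the barrier in electronic energy above the separated molecules at ωB97M-V/def2-TZVP//B3LYP-D3(BJ)/def2-SVP in the gas phase in the series.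

The reaction energy is the first quantity to set beside these barriers. In rising order of the reaction energy in electronic energy between the separate, relaxed molecules of the two sides at ωB97M-V/def2-TZVP//B3LYP-D3(BJ)/def2-SVP in the gas phase: the fluoro member, -45.8 kcal/mol; the bromo member, -37.7 kcal/mol; the isopropyl member, -36.2 kcal/mol, and the ethyl member, -35.7 kcal/mol, and the methyl member, -35.5 kcal/mol, about the same; the trifluoromethyl member, -33.8 kcal/mol, and the methylthio member, -33.0 kcal/mol, about the same.

Does the reaction energy go along with the barrier here?

Among the seven members, in eleven of the fifteen pairs that differ in both, the lower barrier in electronic energy above the separated molecules at ωB97M-V/def2-TZVP//B3LYP-D3(BJ)/def2-SVP in the gas phase goes with the lower reaction energy between the separate, relaxed molecules of the two sides, in the other four with the higher: the two do not go one way together.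

The bond orders are of Wiberg's kind, in the IAO basis, at B3LYP-D3(BJ)/def2-SVP. How evenly do the two forming bonds change at the transition state? In rising order of the synchronicity at the transition state: the methylthio member, 0.63; the fluoro member, 0.75, and the bromo member, 0.76, and the trifluoromethyl member, 0.76, and the methyl member, 0.77, and the ethyl member, 0.78, and the isopropyl member, 0.80, about the same. Bond by bond, C1-C7 has made 23% of its change in bond order at the transition state of the methylthio member, while C6-O3 has made 49% of its change in bond order. At the transition state of the methylthio member, C6-O3 is further along than C1-C7.

How far have the two forming bonds come on average at the transition state? The two forming bonds have made 30% of their change in bond order on average at the transition state of the fluoro member, and the two forming bonds have made 41% of their change in bond order on average at the transition state of the trifluoromethyl member. Placed on the path, the transition state of the fluoro member is early, and the transition state of the trifluoromethyl member is central.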